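`C=C[C:1]#[N+:6][O-:9].FC(F)(F)/[N:5]=[CH:3]/c1ccccc1>>C=C[C:1]1=[N:6][O:9][C@H:3](c2ccccc2)[N:5]1C(F)(F)F`

`C[C:1]#[N+:6][O-:9].FC(F)(F)/[N:5]=[CH:3]/c1ccccc1>>C[C:1]1=[N:6][O:9][C@H:3](c2ccccc2)[N:5]1C(F)(F)F`

One class holds both reactions shown: taken from left to right as drawn, either one is a 1,3-dipolar cycloaddition of a nitrile oxide to an imine.

One group separates the two structures: the vinyl member has a vinyl group on C1 of the nitrile oxide, and the methyl member has a methyl group in that place. On the left-hand side of each reaction stand two separate molecules. One is the nitrile oxide, with a triple bond between C1 and N6, a formal plus charge on N6 and a formal minus charge on O9. The other is the imine, the same molecule in both members: N5 is double-bonded to C3, the trifluoromethyl group stands on N5, and a phenyl group and a hydrogen stand on C3. On the right-hand side stands one molecule, with a ring of five atoms: C1, N6, O9, C3 and N5. In both members, C1-N5 forms and O9-C3 forms. The formal charges on N6 and O9 are gone. C1-N6 drops to a double bond and N5-C3 drops to a single bond, so both pairs of atoms stay joined and no drawn link between atoms is lost outright. The varied group stands directly on C1 on both sides, and C1 is an atom whose bonds change. On the left-hand side, C1 is one end of the triple bond; on the right-hand side, it is a ring atom joined to N5 and N6. In the vinyl member, the carbon-carbon double bond begins at the atom next to C1.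

Both reaction energies are defined alike: the difference between the separate, relaxed molecules of the two sides, with the left-hand side subtracted; lower means further towards the negative; at 1.0 kcal/mol or less apart, two reaction energies are too close to call; only the medium changes; the reaction energies stay electronic and at B3LYP-D3(BJ)/def2-SVP; the same structures, those optimised in the gas phase, are used in both media.

In the gas phase the reaction energy of the vinyl member is -31.5 kcal/mol and that of the methyl member -34.0 kcal/mol, so that the methyl member lies 2.5 kcal/mol lower.

The reaction energies in a conductor-like polarizable continuum model of toluene are -30.1 kcal/mol (the vinyl member) and -32.6 kcal/mol (the methyl member): the methyl member is lower in reaction energy by 2.5 kcal/mol.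

On paper, the methyl member's reaction forwards and the vinyl member's backwards add up to an exchange, whose energy is the methyl member's reaction energy less the vinyl member's.

The vinyl member's reaction energy shifts by +1.4 kcal/mol between the gas phase and the conductor-like model of toluene; the methyl member's shifts by +1.4 kcal/mol: the difference stays at -2.5 kcal/mol, the same to the tenth.

For this class the count runs over 79 pairs, which draw on 66 reactions: the median sizes are 0.4 kcal/mol for the shift of a reaction energy and 0.4 kcal/mol for the change of a difference; in eight pairs out of ten the change stays at 0.8 kcal/mol or less; a lower member is named in the gas phase in 66 pairs; in the conductor-like model of toluene that member stays lower in 65, gives way in none, and the call is too close in 1; that count includes this pair.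

If the pair is a new one of this class, estimate the difference in the conductor-like model of toluene by the one in the gas phase; eight times out of ten the two lie within 0.8 kcal/mol; of the 66 ranked pairs the ranking survives in 65; in this class one reaction energy alone shifts no more than a difference changes: 0.4 kcal/mol against 0.4 kcal/mol in the median; agreement between the two settings is counted; the accuracy of the continuum model is a separate matter.

In this pair the difference is the same to the tenth at both settings, within the rule's 0.8 kcal/mol; the methyl member stays the lower member, in the gas phase and in the conductor-like model of toluene.

How often such an estimate holds was counted on some computed cases of the class; for further cases it may hold less often.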